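The question: for the reaction `CC(C)/[CH:6]=[CH:1]/[CH:4]=[CH:7]\[CH:5]=[C:3]=O>>CC(C)[C@@H:6]1[CH:1]=[CH:4][CH:7]=[CH:5][C:3]1=O`, which bonds change, how high is the barrier, and where on the path does the transition state lie?

The answer starts with the groups on the reacting atoms. C6 is an alkene carbon that carries an isopropyl group and one hydrogen, and it is double-bonded to C1. C3 is the ketene carbon: it has one double bond to oxygen and another to C5, and it carries no hydrogen. Between these two ends the chain runs through C1, C4, C7 and C5, with one hydrogen on each of these four carbons. Drawn double are C6-C1, C4-C7 and C5-C3, and drawn single are C1-C4 and C7-C5. C6-C1 is drawn trans and C4-C7 cis. The isopropyl group is the only carbon substituent on the chain.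

In the product C3 and C6 are joined, so a ring closes. The ring of the product has six atoms. The carbon with the isopropyl group is now a stereocentre. Of the six bonds that change, only C3-C6 forms, and no bond breaks. C5-C7 and C4-C1 rise to double bonds, and C3-C5, C7-C4 and C1-C6 drop to single bonds.

As drawn, from left to right, this step is a six-electron ring closure of a dienylketene to a cyclohexa-2,4-dienone.

From the structures alone, the forecaster reasoned that C3 would be a good electrophilic partner for C6. It expected that bringing C6 to C3 would cost little, and it thought the ketene high in energy. It expected the isopropyl group neither to block the closure nor to accelerate it greatly. The forecaster concluded that the barrier should be low. The forecaster argued that the closure should be strongly exothermic and that its transition state should come early. It expected the forming C3-C6 bond to be still long there. The forecaster pictured a single saddle with no intermediate and no shoulder, so the path should run in one stage.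

Three things are now up for the calculation: the height of the saddle point, its place on the path, and the course of the bond changes.

The energy scale comes in here: the level is B3LYP-D3(BJ)/def2-SVP in the gas phase and the energies are given in electronic energy, unless something else is named; a barrier is counted from the minimum at the reactant end of the path. For the bonds, bond orders are Wiberg bond orders in the IAO basis. The pair of atoms to watch is C3 and C6, which must join. On the way up, at 25% of the stretch of the path in which the bonds change the electronic energy at B3LYP-D3(BJ)/def2-SVP in the gas phase is 4.9 kcal/mol above the minimum at the reactant end of the path, with C3-C6 at 2.35 Å (bond order 0.16).

Where does the transition state lie? The transition state comes at 39% of the stretch of the path in which the bonds change.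

How high is it? The height of that saddle point is a 5.9 kcal/mol barrier in electronic energy above the minimum at the reactant end of the path at B3LYP-D3(BJ)/def2-SVP in the gas phase, with a 9.8 kcal/mol barrier in electronic energy above the minimum at the reactant end of the path at ωB97M-V/def2-TZVP//B3LYP-D3(BJ)/def2-SVP in the gas phase beside it. The blind forecast of 15.0 kcal/mol for the barrier in electronic energy above the minimum at the reactant end of the path at B3LYP-D3(BJ)/def2-SVP in the gas phase was 9.1 kcal/mol too high. On the place of the saddle point, the blind forecast that the transition state would be early holds: judged by how far the bond changes have come, the transition state is early.

The new bond deserves a look of its own. C3-C6 reaches half of its change at 55% of the stretch of the path in which the bonds change. Concerning the course of the path, the blind forecast that the path would run in one stage holds: along the path the bonds change in one stage.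

Beyond the saddle point the same pair of atoms is again the thing to look at, now on the product side of the path. Then, at 94% of the stretch of the path in which the bonds change the electronic energy at B3LYP-D3(BJ)/def2-SVP in the gas phase is 16.1 kcal/mol below the minimum at the reactant end of the path, with C3-C6 at 1.67 Å (bond order 0.88). The point at 94% of that stretch is not the path's end: its energy stands 11.6 kcal/mol above the minimum at the product end of the path. The step has a reaction energy of -27.7 kcal/mol in electronic energy between the minima at the two ends of the path at B3LYP-D3(BJ)/def2-SVP in the gas phase.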